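Ethene meets an amino alcohol that carries a methyl group and an imine arm: `[CH2:2]=[CH2:3].[H]/N=C\[C:4](N)([OH:5])[CH3:1]>>[H]/N=C\[C:4](N)=[O:5].[CH3:2][CH2:3][CH3:1]`. How high is the barrier, and what kind of transition state is it: early, central or late? The energies are electronic energies at B3LYP-D3/TZVP in the gas phase, each side as the set optimised it, each molecule on its own: the energies and the saddle point come from the RGD1 data set, which assigned the saddle point to this reaction with a trained classifier and reports no path followed from it at a DFT level. Ours are the bond orders (Wiberg, IAO basis) and the IAO charges, at B3LYP-D3(BJ)/def2-SVP on the set's geometries.

I read the structures before anything else. In the reactant, C4 holds the methyl carbon C1, an amino group, the imine carbon and the hydroxyl oxygen O5, which bears H5. In the products, C4 has a carbonyl oxygen, and propane holds C1, C3, C2 and H5 in a row. I commit to the bond list. C3-C1 forms and C2-H5 forms. C1-C4 breaks and H5-O5 breaks. C4-O5 rises to a double bond. C3-C2 drops to a single bond.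

What shape does the saddle point have? I count the reacting atoms: C1, C3, C2, H5, O5, C4. They form a ring of six atoms at the transition state.

How far has each bond changed there? I take the breaking bonds: C1-C4 stands at 75% of its change in bond order at the transition state, and H5-O5 stands at 36% of its change in bond order. Next the forming bonds: C3-C1 stands at 38% of its change in bond order, and C2-H5 stands at 29% of its change in bond order. I note that at the transition state, C1-C4 is further along than C3-C1. What is the average? In the calculation, the four forming and breaking bonds have made 44% of their change in bond order on average at the transition state. Where does that place the saddle point? I write it down: the transition state is central.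

Now the energies. How high is the climb? The computed result is a barrier above the separate reactants that comes to 70.5 kcal/mol. What does the step yield overall? The calculation finds a reaction energy of -30.9 kcal/mol. For the way back I note a 101.4 kcal/mol reverse barrier above the separate products.

Answer: a barrier of 70.5 kcal/mol above the separate reactants at B3LYP-D3/TZVP; a central transition state.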